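Start with what is attached where in `C[CH:8](O)[O:6][CH:1]=[CH2:7]`. C8 carries a methyl group, a hydroxyl group, the hydrogen H8 and the ether oxygen O6. O6 is bonded on its other side to C1, and C1 is doubly bonded to the terminal methylene carbon C7. The molecule is a vinyl ether whose other carbon partner also bears a hydroxyl group.

The product is `C[C-:8](O)/[O+:6]=[CH:1]\[CH3:7]`. H8 has left C8 and now sits on C7, which has turned from a methylene end into a methyl group. In bond terms, C8-H8 breaks and C7-H8 forms. C1-C7 drops to a single bond. As drawn, the double bond now lies between O6 and C1, O6 carries a formal positive charge and C8 a formal negative one. A neutral, closed-shell ether is turned into a species with separated formal charges, by one hydrogen moving from one end of the C8, O6, C1, C7 chain to the other.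

For anyone who wants to use such a step, the practical questions are plain. How high is the barrier? And how far does the answer depend on the level at which the energy is evaluated? Before any energy, the convention: the level is B3LYP-D3(BJ)/def2-SVP in the gas phase and the energies are given in electronic energy, unless something else is named; a barrier is counted from the minimum at the reactant end of the path. The saddle point and the minima on either side of it were optimised at that level, and every other level named below is an energy evaluation on those same structures.

The shifts come ahead of the absolute values. The dispersion correction is the simplest change to look at: at B3LYP-D3(BJ)/def2-SVP, in electronic energy, the D3(BJ) dispersion term moves the barrier, counted from the minimum at the reactant end of the path, by 0.4 kcal/mol, which counts as about the same. Next is a different level with a triple-zeta basis set: going from B3LYP-D3(BJ)/def2-SVP to M06-2X/def2-TZVP//B3LYP-D3(BJ)/def2-SVP, in electronic energy in the gas phase, raises the barrier, counted from the minimum at the reactant end of the path, by 7.5 kcal/mol. For the remaining level, going from B3LYP-D3(BJ)/def2-SVP to ωB97M-V/def2-TZVP//B3LYP-D3(BJ)/def2-SVP, in electronic energy in the gas phase, raises the barrier, counted from the minimum at the reactant end of the path, by 6.2 kcal/mol.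

Now the barriers themselves for this hydrogen transfer: keeping the structures of the saddle point and of the minima on both sides as B3LYP-D3(BJ)/def2-SVP gave them, the barrier in electronic energy above the minimum at the reactant end of the path in the gas phase is 59.3 kcal/mol at B3LYP-D3(BJ)/def2-SVP, 59.7 kcal/mol at B3LYP/def2-SVP, 66.8 kcal/mol at M06-2X/def2-TZVP and 65.5 kcal/mol at ωB97M-V/def2-TZVP.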